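`COC/[CH:5]=[CH:4]/[CH2:2][SiH:9](C)C`

Two bonds have to change here, and I take neither on trust: Si9-C5 forms and Si9-C2 breaks. The reaction as drawn is `COC/[CH:5]=[CH:4]/[CH2:2][SiH:9](C)C>>COC[C@H:5]([CH:4]=[CH2:2])[SiH:9](C)C`. As drawn, from left to right, this step is a 1,3-silyl shift of an allylsilane.

Read the drawing atom by atom and accept only what stands in it. On the left, Si9 is joined to C2, a methylene carbon, and carries one hydrogen and two methyl groups. C2 is joined to C4, and C4 is doubly bonded to C5, which bears the methoxymethyl group. On the right, Si9 is joined to C5 and still carries its hydrogen and its two methyl groups. The methoxymethyl group also stays where it was, on C5, which is now a stereocentre as drawn. C2 and C4 make up a terminal vinyl group. Count the chain: C2, C4 and C5 are three carbons, and C4 stays joined to both neighbours on each side of the arrow. Si9 therefore has to pass from one end of that chain to the other. The double bond moves as well: C2-C4 rises to a double bond and C4-C5 drops to a single bond.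

The drawing settles none of the energies, so each has to be asked for in turn. The terms come from the calculation: the level is B3LYP-D3(BJ)/def2-SVP in the gas phase and the energies are given in electronic energy, unless something else is named; a barrier is counted from the minimum at the reactant end of the path. Bond orders are Wiberg bond orders in the IAO basis and charges are IAO charges.

Take Si9 and press on its two contacts. How far is it from C5, and how far from C2, at the opening of the stretch in which the bonds change? 1% into the stretch of the path in which the bonds change, the electronic energy at B3LYP-D3(BJ)/def2-SVP in the gas phase stands at 25.7 kcal/mol above the minimum at the reactant end of the path; Si9-C5 is 2.88 Å long (bond order 0.03), Si9-C2 is 1.94 Å long (0.78).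

Si9 stays the atom to watch. Where does the transition state lie? The transition state lies at 53% of the stretch of the path in which the bonds change. Judged by how far the bond changes have come, the transition state is central. The path runs in one stage.

And how high is that saddle point? The calculation gives a barrier of 50.7 kcal/mol in electronic energy above the minimum at the reactant end of the path at B3LYP-D3(BJ)/def2-SVP in the gas phase. The same climb, recomputed, comes out as a barrier of 48.6 kcal/mol in electronic energy above the minimum at the reactant end of the path at ωB97M-V/def2-TZVP//B3LYP-D3(BJ)/def2-SVP in the gas phase.

Back to Si9, C5 and C2. What is left of the old contact, and what stands of the new one, at the far edge of the stretch? 99% into the stretch of the path in which the bonds change, the electronic energy at B3LYP-D3(BJ)/def2-SVP in the gas phase stands at 25.8 kcal/mol above the minimum at the reactant end of the path; Si9-C5 is 2.00 Å long (bond order 0.75), Si9-C2 is 2.84 Å long (0.04). The point at 99% of that stretch is not the path's end: its energy stands 22.4 kcal/mol above the minimum at the product end of the path. Then comes a reaction energy in electronic energy between the minima at the two ends of the path at B3LYP-D3(BJ)/def2-SVP in the gas phase that comes to 3.4 kcal/mol.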